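A: In `C[C:8]1=[C:4](CC#N)[C@H:3]2CC[C@@H:1]1[C:9]2=[O:6]>>C[C:8]1=[CH:1]CC[CH:3]=[C:4]1CC#N.[C-:9]#[O+:6]` the bonds to break are C3-C9 and C1-C9, and no bond forms as drawn. In the same step, C3-C4 and C8-C1 rise to double bonds and C4-C8 drops to a single bond.

B: Take me through the reactant, then. What is joined to what?

A: C1 and C3 are the two bridgehead carbons, and each carries one hydrogen. Three links connect them. One is C9 alone, the carbonyl carbon, double-bonded to O6. The second is the pair C8 and C4, joined by a double bond, with C8 bonded to C1 and C4 bonded to C3. The third is a chain of two methylene groups. C8 bears the methyl group and C4 bears the cyanomethyl group.

B: Do those substituents appear in the list of changing bonds?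

A: They do not. No bond of the methyl group, the cyanomethyl group or the methylene chain is among those that change.

B: And what stands on the right-hand side?

A: The diene `C[C:8]1=[CH:1]CC[CH:3]=[C:4]1CC#N` has one six-membered ring. In it, C8-C1 and C3-C4 are the double bonds, linked through C4-C8. The other product is carbon monoxide, `[C-:9]#[O+:6]`. C9 keeps its bond to O6 and no other, and that bond is drawn as a triple bond. The step drawn here, read from left to right, is a cheletropic loss of carbon monoxide from a cyclic ketone to a diene.

B: Then these are my questions. Where on the path does the transition state lie? How high is it? What remains beyond it? And do C3-C9 and C1-C9 change together, or one after the other?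

A: We need our terms before we walk the path. Charges are IAO charges and bond orders are Wiberg bond orders in the IAO basis. The level is B3LYP-D3(BJ)/def2-SVP in the gas phase and the energies are given in electronic energy, unless something else is named; a barrier is counted from the minimum at the reactant end of the path.

B: Begin near the reactant end of the stretch. How do the two bonds to C9 stand there?

A: 4% into the stretch of the path in which the bonds change, the electronic energy at B3LYP-D3(BJ)/def2-SVP in the gas phase stands at 11.9 kcal/mol above the minimum at the reactant end of the path; C3-C9 is 1.64 Å long (bond order 0.85), C1-C9 is 1.62 Å long (0.86).

B: Now go to the crest. Keep your eye on the same two bonds to C9: what do C3-C9 and C1-C9 look like at the top, and what is left beyond it?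

A: 48% into that stretch the energy stands at 36.1 kcal/mol; C3-C9 is 2.10 Å long (bond order 0.40), C1-C9 is 2.07 Å long (0.41). The point at 48% of that stretch is not the path's end: its energy stands 27.8 kcal/mol above the minimum at the product end of the path. The calculation gives an 8.3 kcal/mol reaction energy in electronic energy between the minima at the two ends of the path at B3LYP-D3(BJ)/def2-SVP in the gas phase.

B: Where on the path does that put the transition state?

A: The transition state comes at 48% of the stretch of the path in which the bonds change. Judged by how far the bond changes have come, the transition state is central.

B: How high is the crest, counted properly, and what does the larger basis with the other functional give?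

A: The calculation has a 36.1 kcal/mol barrier in electronic energy above the minimum at the reactant end of the path at B3LYP-D3(BJ)/def2-SVP in the gas phase. Beside it stands a 39.5 kcal/mol barrier in electronic energy above the minimum at the reactant end of the path at ωB97M-V/def2-TZVP//B3LYP-D3(BJ)/def2-SVP in the gas phase.

B: Do C3-C9 and C1-C9 change together, or one after the other?

A: C3-C9 and C1-C9 are about equally far along at the transition state. Taking each bond in turn, C3-C9 is half changed at 43% of the stretch of the path in which the bonds change, and C1-C9 is half changed at 45% of that stretch. The path has a single stage.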